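Bonds to make, read off the drawing `C=CC[N+:4](=[CH2:7])[O-:1].CC(=O)N[CH:6]=[CH2:3]>>C=CC[N:4]1[CH2:7][C@H:6](NC(C)=O)[CH2:3][O:1]1`: C7-C6 forms, O1-C3 forms, C7-N4 drops to a single bond and C6-C3 drops to a single bond. The step drawn here, read from left to right, is a 1,3-dipolar cycloaddition of a nitrone to an alkene. The nitrone `C=CC[N+:4](=[CH2:7])[O-:1]` has its formal plus charge on N4 and its formal minus charge on O1; N4 also carries an allyl group and is double-bonded to C7, a methylene end. The alkene `[CH2:3]=[CH:6]NC(C)=O` is a vinyl amide: C3 is its methylene end, and C6 holds one hydrogen and the nitrogen of the acetamido group. The product `C=CC[N:4]1[CH2:7][C@H:6](NC(C)=O)[CH2:3][O:1]1` has a five-membered ring of three carbons, one nitrogen and one oxygen, with that nitrogen bonded to that oxygen, and all its atoms are formally neutral. C6 is a stereocentre in the product, drawn with one configuration, and the acetamido group stands on it, between the methylene carbons C7 and C3. The transition state has the endo shape, with the acetamido group as the reference group. Barriers are heights above the separated molecules; one level serves throughout, B3LYP-D3(BJ)/def2-SVP, and the energies are electronic; nothing was optimised in a solvent model: the gas-phase geometries are kept, and the energy in such a model is computed on them as they are. This step's barrier is 10.7 kcal/mol in the gas phase and 14.3 kcal/mol in a conductor-like polarizable continuum model of acetonitrile; the shift with the change of medium is +3.6 kcal/mol. With 489 steps of this class counted, the median shift of the barrier is +3.0 kcal/mol; eight of ten lie between +1.6 kcal/mol and +4.4 kcal/mol; this step belongs to those counted and lies within that span. Turning to a further step of this class, add 3.0 kcal/mol to its barrier in the gas phase to estimate the one in the conductor-like model of acetonitrile, in most cases within 1.4 kcal/mol, the span's greatest distance from the median; what the margin covers is the shift's spread among the counted steps, not a model's error. On the present step 10.7 kcal/mol plus 3.0 kcal/mol comes out at 13.7 kcal/mol; the calculation in the conductor-like model of acetonitrile gives 14.3 kcal/mol, a distance of 0.6 kcal/mol, inside the margin; without the 3.0 kcal/mol of the rule the gap is 3.6 kcal/mol.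

How often such an estimate holds was counted on some computed cases of the class; for further cases it may hold less often.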